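How does this sulfoxide come apart, bond by bond, and how far does its barrier move between two kinds of calculation?

Look at the groups around the reacting atoms in the reaction as drawn: `C=C[CH2:4][CH2:1][S@:2](C)=[O:3]>>C=C[CH:4]=[CH2:1].C[S:2][OH:3]`.

The step drawn here, read from left to right, is a sulfoxide syn elimination.

The reactant, `C=C[CH2:4][CH2:1][S@:2](C)=[O:3]`, is an open chain of four carbons with a sulfoxide group at one end and a vinyl group at the other. Three groups stand on S2 as drawn: the methyl group, O3 with its double bond, and C1. The drawing also specifies the configuration at sulfur, and it shows no formal charge on any atom. C1 is a methylene carbon that links S2 to C4. C4 is a methylene carbon too: it bears the vinyl group, C1, one unnamed hydrogen and H4. Now trace the atoms from O3 through S2, C1 and C4 to H4. That path links the two atoms of the new bond.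

Two bonds break: H4-C4 and C1-S2. One bond forms: H4-O3. C4-C1, a single bond in the reactant, rises to a double bond, and S2-O3 drops from a double to a single bond. The methyl group and the vinyl group keep their bonds as drawn on both sides, and one molecule becomes two.

The carbon product, `C=C[CH:4]=[CH2:1]`, has its new double bond between C4 and C1, joined through C4 to the double bond of the old vinyl group. The sulfur product, `C[S:2][OH:3]`, has a new hydroxyl group: O3 bears the former H4, and S2 now bears the methyl group and O3.

Counted from the reactant at its lowest located minimum: electronic energies, gas phase, geometries from B3LYP-D3(BJ)/def2-SVP throughout.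

This step's barrier is 21.1 kcal/mol at B3LYP/def2-SVP and 22.1 kcal/mol at B3LYP-D3(BJ)/def2-SVP: it moves by +1.0 kcal/mol.

Of its class 48 steps are computed alike: for them that move has a median of +0.7 kcal/mol, and eight of ten lie between -0.3 kcal/mol and +1.4 kcal/mol: this step lies inside that span.

Add the class's median to a barrier at B3LYP/def2-SVP: in eight of ten or more of these steps the sum lay within 1.0 kcal/mol of the barrier at B3LYP-D3(BJ)/def2-SVP; on a next step of the class allow for as much.

This step's own sum, 21.8 kcal/mol, misses its barrier at B3LYP-D3(BJ)/def2-SVP by 0.3 kcal/mol: within the allowance; without the median added the miss is 1.0 kcal/mol; this step is one of the 48 steps counted. B3LYP-D3(BJ)/def2-SVP puts this step's barrier too low: on the same geometries ωB97M-V/def2-TZVP gives 33.6 kcal/mol.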